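What happens to the atoms in this step, and how much does its barrier depend on the calculation behind it?

In `CC[S:1]([CH2:4][CH3:5])=[N:2]S(=O)(=O)c1cccnc1>>[CH2:5]=[CH2:4].CC[S:1][NH:2]S(=O)(=O)c1cccnc1` the bond to be made is H5-N2, and the bonds to be broken are H5-C5 and C4-S1. The step drawn here, read from left to right, is a syn elimination of a sulfilimine over five centres, the nitrogen taking the beta hydrogen, giving an alkene and a sulfenamide.

Take the reactant, `CC[S:1]([CH2:4][CH3:5])=[N:2]S(=O)(=O)c1cccnc1`, from the sulfur outward. S1 carries two ethyl groups and a double bond to N2, and the drawing puts no formal charge on any atom. One of the ethyl groups is the reacting one: C4 is its methylene carbon, bonded to S1, and C5 is its methyl carbon, which carries H5 among its three hydrogens. N2 carries a sulfonyl group, and the sulfur of that group bears two oxygens and a pyridine ring, attached at a ring carbon with one further carbon between it and the ring nitrogen. H5 is on C5, two carbons out from S1, and N2, the atom that receives it, is bonded directly to S1.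

Two molecules come out of the step. One is `[CH2:5]=[CH2:4]`, where C5-C4 rises to a double bond. The other is `CC[S:1][NH:2]S(=O)(=O)c1cccnc1`: N2 now bears the former H5 beside the sulfonyl group, S1 bears the remaining ethyl group, and the sulfur-nitrogen link between them is drawn single.

Both barriers are electronic energies in the gas phase, counted from the reactant at its lowest located minimum, on geometries from B3LYP-D3(BJ)/def2-SVP. From M06-2X/def2-TZVP to ωB97M-V/def2-TZVP this step's barrier goes from 34.5 kcal/mol to 35.4 kcal/mol: by +0.9 kcal/mol. In its class the 95 steps computed alike have a median move of +1.2 kcal/mol; eight of ten of those steps lie between +0.8 kcal/mol and +1.6 kcal/mol: this step lies inside that span. What carries over to a next step computed alike is the barrier at M06-2X/def2-TZVP plus the class's median, with an allowance of 0.4 kcal/mol, as an estimate of the barrier at ωB97M-V/def2-TZVP: of the steps counted, eight of ten or more bear that out. Left as it stands, this step's 34.5 kcal/mol at M06-2X/def2-TZVP lies 0.9 kcal/mol from its barrier at ωB97M-V/def2-TZVP; adding the median gives 35.7 kcal/mol and leaves 0.3 kcal/mol: within the allowance. This step is one of the 95 steps counted.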